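The bonds to be made in `CCS/[CH:7]=[CH:8]/[CH:9]=[CH2:3].CC(=O)OC[CH:6]=[O:2]>>CCS[C@H:7]1[CH:8]=[CH:9][CH2:3][C@H:6](COC(C)=O)[O:2]1` are C3-C6 and C7-O2. C6-O2, C3-C9 and C8-C7 each drop to a single bond, and C9-C8 rises to a double bond. The six ring atoms of the product are C3, C6, O2, C7, C8 and C9. The step drawn here, read from left to right, is a hetero-Diels-Alder reaction of a diene with a heterodienophile. The transition state in the calculation is exo, with the acetoxymethyl group as the reference, and its reacting atoms form a ring of six atoms.

How high is the saddle point that carries these changes, and does that height stay the same when the way of counting changes? Unless the sentence names something else, read every energy as electronic energy at ωB97M-V/def2-TZVP on geometries from B3LYP-D3(BJ)/def2-SVP in the gas phase and every barrier as measured from the separated molecules. Counted this way, the step has an 18.6 kcal/mol barrier at ωB97M-V/def2-TZVP//B3LYP-D3(BJ)/def2-SVP in the gas phase, in electronic energy, above the separated molecules.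

What happens when the bare electronic energy gives way to other kinds of energy? With zero-point energy, the step has a 21.6 kcal/mol barrier at ωB97M-V/def2-TZVP//B3LYP-D3(BJ)/def2-SVP in the gas phase, in electronic energy with zero-point energy, above the separated molecules. The enthalpy of activation is the heat taken up at constant pressure in going from the separated molecules to the transition state. Enthalpy brings a 20.3 kcal/mol barrier at ωB97M-V/def2-TZVP//B3LYP-D3(BJ)/def2-SVP in the gas phase, in enthalpy, above the separated molecules. Free energy brings a 36.8 kcal/mol barrier at ωB97M-V/def2-TZVP//B3LYP-D3(BJ)/def2-SVP in the gas phase, in free energy (harmonic, 1 atm), above the separated molecules. Grimme's treatment of the low modes brings a 36.9 kcal/mol barrier at ωB97M-V/def2-TZVP//B3LYP-D3(BJ)/def2-SVP in the gas phase, in free energy (low modes after Grimme, 1 atm), above the separated molecules. The other standard state goes with a 34.9 kcal/mol barrier at ωB97M-V/def2-TZVP//B3LYP-D3(BJ)/def2-SVP in the gas phase, in free energy (harmonic, 1 M), above the separated molecules and with a 35.0 kcal/mol barrier at ωB97M-V/def2-TZVP//B3LYP-D3(BJ)/def2-SVP in the gas phase, in free energy (low modes after Grimme, 1 M), above the separated molecules.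

What does the number do on the same structures at other levels? One set of structures, the saddle point and the minima on both sides as optimised at B3LYP-D3(BJ)/def2-SVP, gives a barrier in electronic energy above the separated molecules in the gas phase of 10.6 kcal/mol at B3LYP-D3(BJ)/def2-SVP, 21.9 kcal/mol at B3LYP/6-31G(d), 16.3 kcal/mol at B3LYP-D3(BJ)/def2-TZVP, 9.4 kcal/mol at PBE0-D3(BJ)/def2-SVP and 18.6 kcal/mol at ωB97M-V/def2-TZVP. Each level can also be set against the level of the geometries themselves. Set against B3LYP-D3(BJ)/def2-SVP, B3LYP/6-31G(d)//B3LYP-D3(BJ)/def2-SVP raises the barrier, counted from the separated molecules, by 11.3 kcal/mol; both barriers are in electronic energy in the gas phase. The next comparison has the same form: set against B3LYP-D3(BJ)/def2-SVP, B3LYP-D3(BJ)/def2-TZVP//B3LYP-D3(BJ)/def2-SVP raises the barrier, counted from the separated molecules, by 5.7 kcal/mol; both barriers are in electronic energy in the gas phase. In the third comparison, set against B3LYP-D3(BJ)/def2-SVP, PBE0-D3(BJ)/def2-SVP//B3LYP-D3(BJ)/def2-SVP lowers the barrier, counted from the separated molecules, by 1.2 kcal/mol; both barriers are in electronic energy in the gas phase.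

What happens once a solvent surrounds the molecules? The barrier, counted from the separated molecules, rises by 1.8 kcal/mol on the way from the gas phase into a conductor-like polarizable continuum model of toluene, at B3LYP-D3(BJ)/def2-SVP, in electronic energy, and the barrier, counted from the separated molecules, rises by 2.3 kcal/mol on the way from the gas phase into the SMD (solvation model based on density) continuum model of toluene, at B3LYP-D3(BJ)/def2-SVP, in electronic energy. For the second solvent, the barrier, counted from the separated molecules, rises by 3.3 kcal/mol on the way from the gas phase into a conductor-like polarizable continuum model of acetonitrile, at B3LYP-D3(BJ)/def2-SVP, in electronic energy, and the barrier, counted from the separated molecules, rises by 3.6 kcal/mol on the way from the gas phase into the SMD (solvation model based on density) continuum model of acetonitrile, at B3LYP-D3(BJ)/def2-SVP, in electronic energy.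

Where does the step lead? The path closes with a reaction energy of -20.1 kcal/mol at B3LYP-D3(BJ)/def2-SVP in the gas phase, in electronic energy, between the minima at the two ends of the path. The step has a reaction energy of -23.4 kcal/mol at ωB97M-V/def2-TZVP//B3LYP-D3(BJ)/def2-SVP in the gas phase, in electronic energy, between the minima at the two ends of the path.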